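`C[C@H:5]([CH2:3]CCC#N)[N+:6](C)(C)[O-:1]`

A: Three bonds have to change: H3-C3 breaks, C5-N6 breaks, and H3-O1 forms. The step as drawn is `C[C@H:5]([CH2:3]CCC#N)[N+:6](C)(C)[O-:1]>>C/[CH:5]=[CH:3]\CCC#N.C[N:6](C)[OH:1]`.

B: Take the left side atom by atom.

A: N6 carries two methyl groups, O1 and C5, with a formal positive charge on N6 and a formal negative charge on O1. C5 carries a methyl group and one further hydrogen, and it is bonded to C3. C3 holds H3 and a chain that ends in a cyano group. So the hydrogen that has to move stands on the carbon next to the one that holds N6.

B: Now the right side.

A: There are two molecules. One is `C/[CH:5]=[CH:3]\CCC#N`, and C3-C5 rises to a double bond there. The other is `C[N:6](C)[OH:1]`, where the former H3 is bonded to O1 and N6 keeps its two methyl groups.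

B: Give the step its name.

A: The step drawn here, read from left to right, is a Cope elimination.

B: Two things stay open: where the transition state lies on the path, and how the bonds change relative to one another. Give me the setting for the numbers.

A: The setting, unless another is named: electronic energy, B3LYP-D3(BJ)/def2-SVP, the gas phase, with a barrier measured from the minimum at the reactant end of the path. In addition, charges are IAO charges and bond orders are Wiberg bond orders in the IAO basis.

B: Then we follow the path from the reactant end. Which atoms do we watch?

A: Watch H3, with O1 and C3 on either side of it, and watch C5-N6. Once 1% of the stretch of the path in which the bonds change lies behind, the electronic energy at B3LYP-D3(BJ)/def2-SVP in the gas phase has come to 3.6 kcal/mol above the minimum at the reactant end of the path; H3-O1 measures 1.97 Å (bond order 0.05), H3-C3 measures 1.10 Å (0.88), C5-N6 measures 1.64 Å (0.81).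

B: Where does the transition state lie?

A: The transition state comes at 48% of the stretch of the path in which the bonds change.

B: How high is it?

A: The climb to it comes out as a barrier of 14.9 kcal/mol above the minimum at the reactant end of the path, in electronic energy at B3LYP-D3(BJ)/def2-SVP in the gas phase. Beside it stands a barrier of 23.5 kcal/mol above the minimum at the reactant end of the path, in electronic energy at ωB97M-V/def2-TZVP//B3LYP-D3(BJ)/def2-SVP in the gas phase.

B: Is that transition state early, central or late?

A: Early or late is judged here by the bond orders: on average the three forming and breaking bonds have come 51% of their way at the transition state (early under 40%, late over 60%), which makes it central; the place on the way, in per cent of the stretch, is a second measure.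

B: Do H3-C3 and H3-O1 change together or one after the other?

A: Along the path H3-C3 and H3-O1 change together.

B: And how does C5-N6 stand against H3-O1 at the transition state?

A: At the transition state, C5-N6 and H3-O1 are about equally far along.

B: And against H3-C3?

A: C5-N6 and H3-C3 are about equally far along at the transition state.

B: Take the same three bonds once more, near the close of the stretch.

A: For H3-O1, H3-C3 and C5-N6, once 96% of the stretch of the path in which the bonds change lies behind, the electronic energy at B3LYP-D3(BJ)/def2-SVP in the gas phase has come to 1.0 kcal/mol above the minimum at the reactant end of the path; H3-O1 measures 0.98 Å (bond order 0.80), H3-C3 measures 1.96 Å (0.07), C5-N6 measures 2.50 Å (0.08). At 96% of that stretch the path is not yet at its end: the energy there lies 6.1 kcal/mol above the minimum at the product end of the path. The calculation gives a -5.1 kcal/mol reaction energy between the minima at the two ends of the path, in electronic energy at B3LYP-D3(BJ)/def2-SVP in the gas phase.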